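On the left of `c1(ccc(cc1)/N=N/c1c2[nH]nnc2cc[c:3]1[O-:8])Cl.[CH3:7][Cl:9]>>c1cc(Cl)ccc1/N=N/c1c2c(cc[c:3]1[O:8][CH3:7])nn[nH]2.[Cl-:9]`, O8 carries the negative charge and sits on ring carbon C3. The ring carbon next to C3 bears the nitrogen-nitrogen double bond that links to the chlorophenyl ring, and the six-membered ring of C3 is fused to a five-membered ring holding three nitrogens. C7 is a plain methyl carbon: three hydrogens and Cl9 are all it has on it. As drawn, the step is a halide displacement at carbon by an aryloxide. Between the two sides of the drawing O8-C7 forms and C7-Cl9 breaks, and the chlorine leaves as chloride.

How high is the barrier for this step, and what does that figure mean? One saddle point can be quoted as several numbers, all correct. Which kind of energy goes with a quoted figure, and from which zero is it counted?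

For this step, barriers count from the separated molecules, in gas-phase electronic energy, unless noted. The source of both energies and geometries is a neural network potential named OrbMol v2. The step then shows a barrier that comes to 11.1 kcal/mol above the separated molecules, in electronic energy. The barrier rests on one initial conformer.

Electronic energy is the bare number, and the next kind brings in the vibrations. The treatment of low modes after Grimme gives each vibration an entropy between that of a harmonic oscillator and that of a free rotor, closer to the rotor the softer the vibration, while zero-point energy and enthalpy stay harmonic. Free energy (298 K, 1 atm, Grimme's treatment of low modes) in place of electronic energy raises the barrier counted from the isolated molecules by 12.5 kcal/mol. The step in that kind of energy shows a barrier that comes to 23.6 kcal/mol above the isolated molecules, in free energy.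

Now the zero. Two molecules can be counted apart, or counted from the minimum they form when they lie in contact. The second zero gives a barrier that comes to 19.9 kcal/mol above the complex of both partners, in electronic energy. From the two partners' complex the electronic barrier is 8.8 kcal/mol higher than from the isolated molecules. In free energy the same saddle point comes out at a barrier that comes to 22.2 kcal/mol above the two partners' complex, in free energy. The potential mimics ωB97M-V with def2-TZVPD.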